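Notes to self on the step `O=[C:6]=[CH:8]F.CO[C:9](OC)=[CH2:5]>>CO[C:9]1(OC)[C:6](=O)[C@@H:8](F)[CH2:5]1`. Start with what sits where. In `O=[C:6]=[CH:8]F` the central carbon C6 carries the oxygen, and the end carbon C8 carries a fluorine and a hydrogen. In `CO[C:9](OC)=[CH2:5]` both methoxy groups sit on C9, and C5 is a plain methylene end. The product `CO[C:9]1(OC)[C:6](=O)[C@@H:8](F)[CH2:5]1` is a four-membered ring ketone. C8-C5 forms and C6-C9 forms, so the carbon with the two methoxy groups ends up next to the ring carbonyl carbon, and the fluorine-bearing carbon is joined to the methylene.

Now the blind forecast, which saw structures only. The forecaster reasoned that the two methoxy groups push electron density onto the methylene end, and it reasoned that the central ketene carbon is the electrophilic site. In the forecaster's view the well-paired way round would join the methylene to that central carbon. This path pairs the atoms the other way, so the forecaster expected a barrier above that of the other regiochemistry. It reasoned that the climb should still stay moderate because both partners were thought to be reactive. For the reaction energy the forecaster argued that trading two pi bonds for two sigma bonds should release a good deal of energy even after paying for the small ring.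

Convention before any number: what follows is electronic energy at ωB97M-V/def2-TZVP on geometries from B3LYP-D3(BJ)/def2-SVP in the gas phase wherever nothing else is named, with each barrier counted from the separated molecules. For the saddle point the calculation finds an 18.5 kcal/mol barrier in electronic energy above the separated molecules at ωB97M-V/def2-TZVP//B3LYP-D3(BJ)/def2-SVP in the gas phase. On that height, the blind forecast of 18.0 kcal/mol for the barrier in electronic energy above the separated molecules at ωB97M-V/def2-TZVP//B3LYP-D3(BJ)/def2-SVP in the gas phase lies 0.5 kcal/mol under the calculated value and counts as a hit. The product side comes out with a reaction energy of -37.5 kcal/mol in electronic energy between the separate, relaxed molecules of the two sides at ωB97M-V/def2-TZVP//B3LYP-D3(BJ)/def2-SVP in the gas phase. The blind forecast of -32.0 kcal/mol for the reaction energy in electronic energy between the separate, relaxed molecules of the two sides at ωB97M-V/def2-TZVP//B3LYP-D3(BJ)/def2-SVP in the gas phase lies 5.5 kcal/mol over the calculated value.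

Next question: from where is the barrier counted? The two partners form a complex ahead of the saddle point, and with that as the starting point I get a 24.3 kcal/mol barrier in electronic energy above the complex of the two partners at ωB97M-V/def2-TZVP//B3LYP-D3(BJ)/def2-SVP in the gas phase.

Then the level of theory, on the same geometries: the barrier in electronic energy above the separated molecules in the gas phase, always with the saddle point and the minima on both sides as optimised at B3LYP-D3(BJ)/def2-SVP, comes to 13.0 kcal/mol at B3LYP-D3(BJ)/def2-SVP, 12.6 kcal/mol at PBE0-D3(BJ)/def2-TZVP, 19.2 kcal/mol at ωB97X-D/def2-TZVP and 18.5 kcal/mol at ωB97M-V/def2-TZVP. Against the geometry's own level, in electronic energy in the gas phase, the change from B3LYP-D3(BJ)/def2-SVP to PBE0-D3(BJ)/def2-TZVP//B3LYP-D3(BJ)/def2-SVP moves the barrier, counted from the separated molecules, by 0.4 kcal/mol, which counts as about the same. Likewise, in electronic energy in the gas phase, the change from B3LYP-D3(BJ)/def2-SVP to ωB97X-D/def2-TZVP//B3LYP-D3(BJ)/def2-SVP raises the barrier, counted from the separated molecules, by 6.2 kcal/mol.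

Solvent models come at the end. For toluene, going from the gas phase to the SMD (solvation model based on density) continuum model of toluene at B3LYP-D3(BJ)/def2-SVP, in electronic energy, moves the barrier, counted from the separated molecules, by 0.9 kcal/mol, which counts as about the same. For acetonitrile, going from the gas phase to the SMD (solvation model based on density) continuum model of acetonitrile at B3LYP-D3(BJ)/def2-SVP, in electronic energy, lowers the barrier, counted from the separated molecules, by 1.7 kcal/mol.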